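Put yourself in the forecaster's seat, with only the drawn structures to go on. The forecaster thought at once of a sigmatropic shift of an allyl vinyl sulfide. You can check the bookkeeping yourself from `CCC[C:8]([S:7][CH2:5][CH:2]=[CH2:1])=[CH2:6]>>CCC[C:8](=[S:7])[CH2:6][CH2:1][CH:2]=[CH2:5]`. The six atoms C6, C8, S7, C5, C2 and C1 make up the reacting array. C6-C1 forms and S7-C5 breaks. C8-S7 rises to a double bond, and so does C5-C2, whereas C6-C8 drops to a single bond, and C2-C1 does likewise. The propyl chain hangs on C8 and takes no part in the array.

How did the reasoning go from there? The forecaster reasoned that a bond from carbon to sulfur is long and weak to begin with, so it expected the breaking bond to be stretched well beyond its normal single-bond value at the saddle point. The new carbon-carbon bond, it thought, would still be long and only partly made there. On the barrier, the forecaster argued that the polarizable sulfur should ease the shift compared with the oxygen analogue, and that the propyl group should help somewhat by donating to the developing thione carbon. The forecaster judged that a thione product should give a weaker driving force than a carbonyl would. With the two sides near balance, it expected bond making and bond breaking to be advanced to a like degree, and it guessed a central transition state.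

Now let us turn to the calculation. What does the saddle point look like? The reacting atoms form a ring of six atoms in a chair shape, and the path runs in one stage. The vibration that carries the molecule over the top is a single imaginary frequency of 398i cm-1.

Start with the new bond. The optimised structure has C6-C1 measuring 2.14 Å at the transition state, and at the end of the journey you find C6-C1 measuring 1.55 Å at the product end of the path. On that distance at the top, the blind forecast of 2.25 Å for C6-C1 at the transition state is 0.11 Å longer than the calculated value and counts as a hit.

And the bond to sulfur? It sets out as S7-C5 measuring 1.84 Å at the reactant end of the path, and the saddle point shows S7-C5 measuring 2.35 Å at the transition state. The forecast of 2.40 Å for S7-C5 is 0.05 Å longer than the calculated value and counts as a hit.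

Lengths tell you where the atoms are; how far have the bonds themselves come? A word on definitions before you read on: charges are IAO charges and bond orders are Wiberg bond orders in the IAO basis, at B3LYP-D3(BJ)/def2-SVP. The analysis assigns a bond order of 0.42 for C6-C1 at the transition state and a bond order of 0.46 for S7-C5. Around the rest of the ring you meet a bond order of 1.36 for C8-S7, a bond order of 1.45 for C5-C2 and a bond order of 1.48 for C6-C8, and the ring is completed by a bond order of 1.45 for C2-C1. Expressed as progress, C6-C1 stands at 43% of its change in bond order, and S7-C5 stands at 53% of its change in bond order. For the pair, the two forming and breaking bonds have made 48% of their change in bond order on average. As to where on the path the saddle point sits, the blind forecast that the transition state would be central holds: the transition state is central.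

What remains is the energy, and you need the convention for it: unless something else is named, an energy here is an electronic energy at ωB97M-V/def2-TZVP on geometries from B3LYP-D3(BJ)/def2-SVP in the gas phase, and a barrier is counted from the reactant at its lowest located minimum. Across the whole step the computed balance is a -3.7 kcal/mol reaction energy in electronic energy between the separate, relaxed molecules of the two sides at ωB97M-V/def2-TZVP//B3LYP-D3(BJ)/def2-SVP in the gas phase. How high is the climb? For this chair the calculation gives a barrier in electronic energy above the reactant at its lowest located minimum at ωB97M-V/def2-TZVP//B3LYP-D3(BJ)/def2-SVP in the gas phase that comes to 26.3 kcal/mol. Concerning this height, the blind forecast of 26.0 kcal/mol for the barrier in electronic energy above the reactant at its lowest located minimum at ωB97M-V/def2-TZVP//B3LYP-D3(BJ)/def2-SVP in the gas phase lies 0.3 kcal/mol under the calculated value and counts as a hit.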